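`Fc1cc(F)cc([CH2:6]/[CH:2]=[CH:8]\[CH:1]=[CH:10]/[CH:7]=[CH2:4])c1`

H6-C4 to make, H6-C6 to break: `Fc1cc(F)cc([CH2:6]/[CH:2]=[CH:8]\[CH:1]=[CH:10]/[CH:7]=[CH2:4])c1>>Fc1cc(F)cc(/[CH:6]=[CH:2]/[CH:8]=[CH:1]\[CH:10]=[CH:7]/[CH3:4])c1`. The step drawn here, read from left to right, is a [1,7]-sigmatropic hydrogen shift.

Reactant to begin with. It is an open chain of seven carbons, read along C6, C2, C8, C1, C10, C7, C4, with an aryl ring on C6. That ring is a benzene ring carrying two fluorines, both meta to the chain. C6 is a methylene carbon, bonded to the aryl ring, to C2 and to two hydrogens, one of which is H6. The other hydrogen stays on C6 throughout. The chain holds three double bonds, C2-C8, C1-C10 and C7-C4, alternating with single bonds. C2-C8 and C1-C10 are both drawn cis. C2, C8, C1, C10 and C7 each bear one hydrogen and no substituent. C4 is a bare methylene end with two hydrogens, and H6 has to reach it.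

Now the changes. H6-C6 breaks and H6-C4 forms, which carries H6 from one end of the chain to the other. C6-C2, C8-C1 and C10-C7 each rise to a double bond. C2-C8, C1-C10 and C7-C4 each drop to a single bond. No ring forms or opens, and the aryl ring keeps its bonds.

In the product, C4 is a methyl carbon, and C6 bears one hydrogen and the aryl ring on a new double bond to C2. That C6-C2 bond is drawn trans, with the aryl ring and C8 on opposite sides, while C8-C1 and C10-C7 are drawn cis.

On geometries from B3LYP-D3(BJ)/def2-SVP throughout: electronic energies in the gas phase, with barriers from the reactant at its lowest located minimum. +2.1 kcal/mol: by so much this step's barrier moves from B3LYP-D3(BJ)/def2-SVP, 18.1 kcal/mol, to B3LYP-D3(BJ)/def2-TZVP, 20.2 kcal/mol. That move has a median of +2.1 kcal/mol in its class (151 steps computed alike) and runs from +1.8 kcal/mol to +2.7 kcal/mol in eight of ten: this step lies inside that span. In eight of ten or more of these steps the class's median, added to the barrier at B3LYP-D3(BJ)/def2-SVP, gave the barrier at B3LYP-D3(BJ)/def2-TZVP to within 0.6 kcal/mol: on a next step of the class computed alike allow for that much. For this step the sum is 20.2 kcal/mol and the barrier at B3LYP-D3(BJ)/def2-TZVP 20.2 kcal/mol: 0.0 kcal/mol apart, within the allowance.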